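`FC(F)(F)[C:8]#[N+:5][S-:9].C[C:6](c1ncco1)=[O:2]>>C[C@:6]1(c2ncco2)[S:9][N:5]=[C:8](C(F)(F)F)[O:2]1`

`FC(F)[C:8]#[N+:5][S-:9].C[C:6](c1ncco1)=[O:2]>>C[C@@:6]1(c2ncco2)[S:9][N:5]=[C:8](C(F)F)[O:2]1`

The pair shown is made of two reactions of a single class: each time, from left to right as drawn, a 1,3-dipolar cycloaddition of a nitrile sulfide to a carbonyl group.

The ketone is the same in both reactions: `C[C:6](=[O:2])c1ncco1`, a methyl ketone whose carbonyl carbon also carries a five-membered ring with one nitrogen and one oxygen in it. Its carbonyl carbon is C6 and its carbonyl oxygen is O2. On the left-hand side of each reaction this ketone stands beside a nitrile sulfide, so there are two separate molecules. In the trifluoromethyl member that partner is `FC(F)(F)[C:8]#[N+:5][S-:9]`, and in the difluoromethyl member it is `FC(F)[C:8]#[N+:5][S-:9]`: a chain of C8, N5 and S9, with a triple bond between C8 and N5, a positive charge on N5 and a negative charge on S9.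

The right-hand side of each reaction is one molecule with a new five-membered ring. Going round it, the ring atoms are C6, S9, N5, C8 and O2. Two new bonds close it: C8-O2 forms and S9-C6 forms. In the same step O2-C6 drops to a single bond, and C8-N5, triple on the left, is double on the right. Both formal charges are gone.

The one group that is changed is the one on C8: trifluoromethyl in one member, difluoromethyl in the other, where a hydrogen takes the place of one fluorine. It sits directly on C8, an atom whose bonds change, on both sides of the arrow. On the right-hand side the ring neighbours of C8 are N5 and O2, and S9 and C6 lie further off.

A difference of 1.0 kcal/mol or less is too close to call; above that, the lower reaction energy is the more negative or less positive one; only the level changes; the reaction energies stay electronic and in the gas phase; structures are not part of the comparison: reactants and products are those optimised at B3LYP-D3(BJ)/def2-SVP for both levels; right-hand side less left-hand side, taken between the separate, relaxed molecules of the two sides: that is either member's reaction energy.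

The trifluoromethyl member has a reaction energy of -40.4 kcal/mol at M06-2X/def2-TZVP, the difluoromethyl member one of -38.9 kcal/mol; the difference comes to 1.5 kcal/mol, and the lower value belongs to the trifluoromethyl member.

Taken at ωB97M-V/def2-TZVP, the reaction energy is -44.4 kcal/mol in the trifluoromethyl member's case and -43.3 kcal/mol in the difluoromethyl member's: a difference of 1.1 kcal/mol, and the trifluoromethyl member lies lower.

The difference, the difluoromethyl member's reaction energy less the trifluoromethyl member's, is what a formal exchange would cost or give: the difluoromethyl member's reaction forwards together with the trifluoromethyl member's backwards.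

The step from M06-2X/def2-TZVP to ωB97M-V/def2-TZVP changes the reaction energy of the trifluoromethyl member by -4.0 kcal/mol and that of the difluoromethyl member by -4.4 kcal/mol; the difference between the two changes by 0.4 kcal/mol, from +1.5 kcal/mol to +1.1 kcal/mol.

In this class, where 38 pairs of 36 reactions are counted, a pair's difference changes by a median of 0.7 kcal/mol, against 4.0 kcal/mol for a reaction energy alone, both as sizes; in eight pairs out of ten the change is 1.0 kcal/mol or less; ranking is possible at M06-2X/def2-TZVP for 34 pairs: at ωB97M-V/def2-TZVP the ranking comes out the same in 30, opposite in none, too close to call in 4; this pair was itself counted for the class.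

In the case of one more pair from this class, the difference at M06-2X/def2-TZVP is kept as the estimate at ωB97M-V/def2-TZVP, with 1.0 kcal/mol either way covering eight cases out of ten; the lower member stays the lower in 30 of 34 pairs that can be ranked; a difference changes by 0.7 kcal/mol in the median, a reaction energy on its own shifts by 4.0 kcal/mol: at least twice as much; whether either level is right in itself, these counts do not say.

The rule, applied to this pair, misses by 0.4 kcal/mol, within the 1.0 kcal/mol allowed; at M06-2X/def2-TZVP as at ωB97M-V/def2-TZVP, the lower reaction energy belongs to the trifluoromethyl member.

How often such an estimate holds was counted on some computed cases of the class; for further cases it may hold less often.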